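What does this tetrazole do along the step drawn here, and what does that cost: `C[n:1]1[n:8][n:6][c:7](-c2ccc(C3CCC3)o2)[n:4]1>>C[N-:1][N+:4]#[C:7]c1ccc(C2CCC2)o1.[N:8]#[N:6]`?

Let us begin with what the drawing gives you. The five-membered ring runs N1, N8, N6, C7, N4 and back to N1. A methyl group sits on N1. C7 carries a furan ring, and the furan in turn carries a cyclobutyl group. N8, N6 and N4 bear no substituent at all. On the right of the arrow, N8 and N6 stand alone as dinitrogen, while N1, N4 and C7 remain one chain with the methyl group and the furan at its two ends. Two ring bonds break, C7-N6 and N1-N8.

The step drawn here, read from left to right, is a loss of dinitrogen from a 2,5-disubstituted tetrazole to a nitrile imine.

From the structures alone one would expect a single continuous stage with no intermediate, because departing dinitrogen should have no stable partly bonded form. The forecaster reasoned that the ring would have to give up its delocalization on the way to a high-energy dipole. It thought the furan ring should help only a little by conjugating with the developing triple bond between C7 and N4. The forecaster argued that N1-N8 would be the weaker bond and would stretch ahead of C7-N6. The forecaster judged that the transition state would be central, because the release of dinitrogen should pull it back toward the reactant side.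

Now for the calculation. The level is B3LYP-D3(BJ)/def2-SVP in the gas phase and the energies are given in electronic energy, unless something else is named; a barrier is counted from the minimum at the reactant end of the path. By bond order is meant the Wiberg bond order in the IAO basis, by charge the IAO charge.

Look at C7-N6 and N1-N8: 26% into the stretch of the path in which the bonds change, the electronic energy at B3LYP-D3(BJ)/def2-SVP in the gas phase stands at 31.2 kcal/mol above the minimum at the reactant end of the path; C7-N6 is 1.45 Å long (bond order 1.07), N1-N8 is 1.82 Å long (0.74).

Where does the transition state lie? The transition state lies at 52% of the stretch of the path in which the bonds change. On its position by bond order, the blind forecast that the transition state would be central does not hold: the two breaking bonds have made 66% of their change in bond order at the transition state, on average: by that measure (under 40% early, over 60% late) it is late; where it lies on the way, in per cent of the stretch, is another measure.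

How high is the summit? The calculation finds a 50.8 kcal/mol barrier in electronic energy above the minimum at the reactant end of the path at ωB97M-V/def2-TZVP//B3LYP-D3(BJ)/def2-SVP in the gas phase. The path's own energies give a 43.3 kcal/mol barrier in electronic energy above the minimum at the reactant end of the path at B3LYP-D3(BJ)/def2-SVP in the gas phase. The blind forecast of 44.0 kcal/mol for the barrier in electronic energy above the minimum at the reactant end of the path at B3LYP-D3(BJ)/def2-SVP in the gas phase was 0.7 kcal/mol too high, which counts as a hit.

And do the two breaking bonds change together or one after the other? The blind forecast that N1-N8 would change before C7-N6 along the path has the numbers leaning in its favor: the lengths and bond orders early in the stretch put N1-N8 ahead, though the lead is not wide enough on every measure for a firm call. As for the shape of the whole path, the forecast that the path would run in one stage holds: the path runs in one stage.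

Look again at C7-N6 and N1-N8: 97% into the stretch of the path in which the bonds change, the electronic energy at B3LYP-D3(BJ)/def2-SVP in the gas phase stands at 29.7 kcal/mol above the minimum at the reactant end of the path; C7-N6 is 2.40 Å long (bond order 0.09), N1-N8 is 2.52 Å long (0.08).

The point at 97% of that stretch is not the path's end: its energy stands 8.5 kcal/mol above the minimum at the product end of the path. The whole step comes with a reaction energy in electronic energy between the minima at the two ends of the path at B3LYP-D3(BJ)/def2-SVP in the gas phase that comes to 21.2 kcal/mol.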